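The bonds to be made and broken, named by their atom labels, are what to read from the drawn step: `[N-:3]=[N+:8]=[O:4].c1cncc(C[C:1]#[CH:9])c1>>c1cncc(C[c:1]2[n:3][n:8][o:4][cH:9]2)c1`. The step drawn here, read from left to right, is a 1,3-dipolar cycloaddition of nitrous oxide to an alkyne.

Two new bonds are needed, O4-C9 and N3-C1, and no bond between labelled atoms is drawn as gone outright on the product side. The left side has two molecules. One is nitrous oxide, `[N-:3]=[N+:8]=[O:4]`, a chain of three atoms with N8 in the middle, O4 at one end and N3 at the other. As drawn, N3 has the formal negative charge, N8 has the formal positive charge, and O4-N8 and N8-N3 are both double bonds. The other molecule is the alkyne `c1cncc(C[C:1]#[CH:9])c1`, with its triple bond between C9 and C1. C9 is the terminal carbon and carries a hydrogen. C1 is the inner alkyne carbon and carries a methylene group, which links it to a pyridine ring. The new bonds tie the oxygen end of the chain to the terminal carbon and the nitrogen end to the inner carbon. The right side has one molecule, `c1cncc(C[c:1]2[n:3][n:8][o:4][cH:9]2)c1`, drawn with no formal charges. Its new ring has five atoms: C1, N3, N8, O4 and C9. O4-N8, N8-N3 and C9-C1 are drawn there as bonds of that ring.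

Both reaction energies are taken between the separate, relaxed molecules of the two sides, the reactant side's energy being taken off the product side's; the level is B3LYP-D3(BJ)/def2-SVP in the gas phase, for geometries and harmonic frequencies too; in this class two molecules become one; free energies are for ideal gases at 298.15 K, each species at 1 atm. This step's reaction energy is -44.9 kcal/mol in electronic energy and -29.7 kcal/mol in free energy: a correction of +15.2 kcal/mol. By itself the entropy term is +12.7 kcal/mol: of two molecules' translation and rotation only one molecule's is left in the product; zero-point energy and thermal enthalpy make up the other +2.5 kcal/mol of the correction. Over all 22,021 computed steps in which two molecules become one, whatever their class, none larger than 28 non-hydrogen atoms, +18.1 kcal/mol is the median correction, and from +16.1 kcal/mol to +19.7 kcal/mol lie four in five; for a similar step of a class not counted here: add 18.1 kcal/mol to its electronic reaction energy; margin 2.0 kcal/mol. That count is mostly of cycloadditions, though, and a whole class of any kind can lie outside its margin, often at about 15 kcal/mol. Set apart as this class, 56 counted steps show a median correction of +15.6 kcal/mol, with +14.5 kcal/mol to +16.6 kcal/mol for four in five; the step told here stands inside that range. With the class known, add 15.6 kcal/mol to a further step's electronic reaction energy to get the one in free energy, with a margin of 1.1 kcal/mol (how far that range reaches from its median); what the margin covers is the correction's spread, not the error of a reaction energy. On this step the coarser rule gives -26.8 kcal/mol against -29.7 kcal/mol computed: 2.9 kcal/mol apart, outside the coarser rule's margin of 2.0 kcal/mol. With the class known, -44.9 kcal/mol plus 15.6 kcal/mol comes to -29.3 kcal/mol, which leaves 0.4 kcal/mol to the computed -29.7 kcal/mol, inside the class's margin of 1.1 kcal/mol; of the two the class's rule lands nearer.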